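I begin with the drawing: `[CH:6]#[N+:2][CH2-:3].O=[N+]([O-])c1ccc([C:4]#[CH:5])cc1>>O=[N+]([O-])c1ccc([C:4]2=[CH:5][CH2:3][N:2]=[CH:6]2)cc1`. C4 carries the benzene ring with the nitro group at its far end. C5 carries one hydrogen and no other group. On the other partner, C6 carries one hydrogen and is bonded to N2, which has a formal positive charge. C3 is a methylene end on N2, with a formal negative charge.

Now the bonds. Two bonds form: C6-C4 and C3-C5. I see C4-C5 and N2-C6 each drawn triple on the left and double on the right. The product holds a five-membered ring with one nitrogen in it. The step drawn here, read from left to right, is a 1,3-dipolar cycloaddition of a nitrile ylide to an alkyne.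

I fix the structures next. The saddle point and the minima on both sides were optimised at B3LYP-D3(BJ)/def2-SVP. Every other level is a single point on those structures. I have three questions. How high is the barrier at the level of the optimisation? What does each other level give? How far does each differ from that starting value?

I need a convention for the energies. Unless something else is named, an energy here is an electronic energy at B3LYP-D3(BJ)/def2-SVP in the gas phase and a barrier is counted from the separated molecules. The saddle point stands at a 4.7 kcal/mol barrier at B3LYP-D3(BJ)/def2-SVP in the gas phase, in electronic energy, above the separated molecules.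

I go through the single points one at a time. The series opens with a 6.5 kcal/mol barrier at M06-2X/6-311+G(d,p)//B3LYP-D3(BJ)/def2-SVP in the gas phase, in electronic energy, above the separated molecules. The next entry is a 7.8 kcal/mol barrier at M06-2X/def2-TZVP//B3LYP-D3(BJ)/def2-SVP in the gas phase, in electronic energy, above the separated molecules. I move on and find a 7.6 kcal/mol barrier at ωB97M-V/def2-TZVP//B3LYP-D3(BJ)/def2-SVP in the gas phase, in electronic energy, above the separated molecules. The series closes with a 7.2 kcal/mol barrier at ωB97X-D/def2-SVP//B3LYP-D3(BJ)/def2-SVP in the gas phase, in electronic energy, above the separated molecules.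

Now the product side, in the same order. Forming the ring comes with a -92.3 kcal/mol reaction energy at B3LYP-D3(BJ)/def2-SVP in the gas phase, in electronic energy, between the separate, relaxed molecules of the two sides. The series opens here with a -92.9 kcal/mol reaction energy at M06-2X/6-311+G(d,p)//B3LYP-D3(BJ)/def2-SVP in the gas phase, in electronic energy, between the separate, relaxed molecules of the two sides. The next entry is a -91.0 kcal/mol reaction energy at M06-2X/def2-TZVP//B3LYP-D3(BJ)/def2-SVP in the gas phase, in electronic energy, between the separate, relaxed molecules of the two sides. I move on and find a -95.3 kcal/mol reaction energy at ωB97M-V/def2-TZVP//B3LYP-D3(BJ)/def2-SVP in the gas phase, in electronic energy, between the separate, relaxed molecules of the two sides. The series closes with a -100.0 kcal/mol reaction energy at ωB97X-D/def2-SVP//B3LYP-D3(BJ)/def2-SVP in the gas phase, in electronic energy, between the separate, relaxed molecules of the two sides.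

That leaves my third question. I return to the barriers and set each one against the starting value. To begin with, going from B3LYP-D3(BJ)/def2-SVP to M06-2X/6-311+G(d,p)//B3LYP-D3(BJ)/def2-SVP, in electronic energy in the gas phase, raises the barrier, counted from the separated molecules, by 1.8 kcal/mol. Next, going from B3LYP-D3(BJ)/def2-SVP to M06-2X/def2-TZVP//B3LYP-D3(BJ)/def2-SVP, in electronic energy in the gas phase, raises the barrier, counted from the separated molecules, by 3.1 kcal/mol. Then, going from B3LYP-D3(BJ)/def2-SVP to ωB97M-V/def2-TZVP//B3LYP-D3(BJ)/def2-SVP, in electronic energy in the gas phase, raises the barrier, counted from the separated molecules, by 2.9 kcal/mol. Finally, going from B3LYP-D3(BJ)/def2-SVP to ωB97X-D/def2-SVP//B3LYP-D3(BJ)/def2-SVP, in electronic energy in the gas phase, raises the barrier, counted from the separated molecules, by 2.5 kcal/mol.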